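One group is all we change: the 1,3-dioxolan-2-yl ring on the methylene of `C#CCC1OCCO1` gives way to the trifluoromethoxy group in `C#CCOC(F)(F)F`. The other partner stays `CCN=[N+]=[N-]`, and we write the 1,3-dioxolan-2-yl member out as `CC[N:8]=[N+:2]=[N-:1].C1COC(C[C:9]#[CH:4])O1>>CC[n:8]1[n:2][n:1][c:9](CC2OCCO2)[cH:4]1`. Two bonds form, N8-C4 at the terminal alkyne carbon and N1-C9 at the inner one, and the reacting atoms make a ring of five.

Let us place the change on this drawing. The group stands on the methylene, the methylene stands on C9, and C9 is an atom that takes up a new bond. C4 carries only its hydrogen and is joined to C9. The group itself touches neither alkyne carbon.

What does this swap do to the barrier? Does the answer show up at N1-C9, the bond next to the methylene, or also at N8-C4? And what happens to the charge on the two alkyne carbons?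

We need energies now, and the convention is this: the level is ωB97M-V/def2-TZVP//B3LYP-D3(BJ)/def2-SVP in the gas phase, the energies are given in electronic energy and a barrier is counted from the separated molecules, unless something else is named. Reading the two members in turn, from the trifluoromethoxy member to the 1,3-dioxolan-2-yl member the barrier in electronic energy above the separated molecules at ωB97M-V/def2-TZVP//B3LYP-D3(BJ)/def2-SVP in the gas phase goes up by 3.4 kcal/mol, from 16.6 kcal/mol to 20.0 kcal/mol.

For the transition states we take one more convention: charges are IAO charges and bond orders are Wiberg bond orders in the IAO basis, at B3LYP-D3(BJ)/def2-SVP. We go to C9, the carbon that carries the methylene, and to the bond it is making. N1-C9 at the transition state of the trifluoromethoxy member, 2.26 Å, is longer than that bond at the transition state of the 1,3-dioxolan-2-yl member, 2.21 Å. Then we cross to the terminal carbon and its new bond to N8. N8-C4 at the transition state of the trifluoromethoxy member, 2.14 Å, is shorter than that bond at the transition state of the 1,3-dioxolan-2-yl member, 2.18 Å.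

Now we set the two new bonds against each other within each member. N8-C4 and N1-C9 are about equally far along at the transition state of the 1,3-dioxolan-2-yl member. N8-C4 and N1-C9 are about equally far along at the transition state of the trifluoromethoxy member. And where does each saddle point stand on the way from reactants to product? The transition state is early in both members.

Next come the alkyne carbons themselves, beginning with the one beside the methylene. The charge on C9 at the transition state of the trifluoromethoxy member, -0.07 e, is more negative than that at the transition state of the 1,3-dioxolan-2-yl member, -0.04 e. Then the terminal carbon. The charge on C4 at the transition state of the 1,3-dioxolan-2-yl member, -0.21 e, is more negative than that at the transition state of the trifluoromethoxy member, -0.18 e. At the two azide nitrogens that take up the new bonds, the two members are about the same in the charge on N8 and the charge on N1, all at the transition state.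

Where does the step end, once the ring is closed and `CCn1cc(CC2OCCO2)nn1` or `CCn1cc(COC(F)(F)F)nn1` stands on the board? The reaction energy in electronic energy between the separate, relaxed molecules of the two sides at ωB97M-V/def2-TZVP//B3LYP-D3(BJ)/def2-SVP in the gas phase for the trifluoromethoxy member, -78.7 kcal/mol, is lower than that for the 1,3-dioxolan-2-yl member, -76.7 kcal/mol. One comparison remains for the two barriers: the barrier in electronic energy above the separated molecules at B3LYP-D3(BJ)/def2-SVP in the gas phase for the trifluoromethoxy member, 11.1 kcal/mol, is lower than that for the 1,3-dioxolan-2-yl member, 14.7 kcal/mol.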